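When `C[C:9]#[N+:2][S-:5]` meets `C/[CH:3]=[N:4]/c1ccccc1`, which end of the dipole takes C3?

Look at what you have on the board. The dipole is a chain of three atoms, C9, N2 and S5, with a methyl group on C9. The imine brings two reacting atoms: C3, which carries a methyl group, and N4, which carries a phenyl group. Each end of the chain has to bond to one of these two atoms, and you can pair them up in two ways. Both products carry a five-membered ring.

Here is one pairing: `C[C:9]#[N+:2][S-:5].C/[CH:3]=[N:4]/c1ccccc1>>C[C:9]1=[N:2][S:5][N:4](c2ccccc2)[C@@H:3]1C`. The carbon to dipole carbon path: this way round is one of two ways in which these two partners could add; calculation alone does not settle which way such partners take in an experiment. On this path C9-C3 forms and S5-N4 forms. Here is the other pairing, the carbon to dipole sulfur path: `C[C:9]#[N+:2][S-:5].C/[CH:3]=[N:4]/c1ccccc1>>C[C:9]1=[N:2][S:5][C@@H:3](C)[N:4]1c1ccccc1`. On that path C9-N4 forms and S5-C3 forms. In both, C3-N4 drops to a single bond and C9-N2 drops from a triple to a double bond.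

What do you need to find out? How far has each new bond come at the transition state? How high is each barrier? And in what do the two transition states differ?

Before you go on, fix the terms: by bond order is meant the Wiberg bond order in the IAO basis, by charge the IAO charge, at B3LYP-D3(BJ)/def2-SVP. Take the carbon to dipole carbon path and stop at its transition state. What has become of its two new bonds? C9-C3 has made 42% of its change in bond order at the transition state of the carbon to dipole carbon path, and S5-N4 has made 26% of its change in bond order. Now do the same for the carbon to dipole sulfur path, with its own pair of bonds. C9-N4 has made 30% of its change in bond order at the transition state of the carbon to dipole sulfur path, and S5-C3 has made 26% of its change in bond order.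

How high are the barriers? Both paths start from the same two molecules: barriers are counted from the separated molecules; unless something else is named they are given in electronic energy, in the gas phase, at ωB97M-V/def2-TZVP//B3LYP-D3(BJ)/def2-SVP. Set the two paths next to each other, and from the carbon to dipole sulfur path to the carbon to dipole carbon path the barrier in electronic energy above the separated molecules at ωB97M-V/def2-TZVP//B3LYP-D3(BJ)/def2-SVP in the gas phase goes up by 16.1 kcal/mol, from 1.7 kcal/mol to 17.8 kcal/mol. The carbon to dipole sulfur path is favoured over the carbon to dipole carbon path, of the paths computed. Then look at the same two transition states once more: the barrier in electronic energy above the separated molecules at B3LYP-D3(BJ)/def2-SVP in the gas phase on the carbon to dipole carbon path, 10.8 kcal/mol, is higher than that on the carbon to dipole sulfur path, -2.4 kcal/mol. What about the products? The reaction energy in electronic energy between the separate, relaxed molecules of the two sides at ωB97M-V/def2-TZVP//B3LYP-D3(BJ)/def2-SVP in the gas phase on the carbon to dipole carbon path, -32.8 kcal/mol, is higher than that on the carbon to dipole sulfur path, -44.9 kcal/mol.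

What sets the two transition states apart? Start with the bonds. Which new bond has come further on each path? At the transition state of the carbon to dipole carbon path, C9-C3 is further along than S5-N4, and at the transition state of the carbon to dipole sulfur path, C9-N4 and S5-C3 are about equally far along. Where do the two saddle points lie along their paths? The transition state is early in both paths.

Next, the charges, one atom at a time. Look at C9, the atom that takes a new bond on both paths: the charge on C9 at the transition state of the carbon to dipole carbon path, 0.10 e, is more negative than that at the transition state of the carbon to dipole sulfur path, 0.19 e. On the imine side, N4 shows -0.29 e on N4 at the transition state of the carbon to dipole carbon path and -0.26 e on N4 at the transition state of the carbon to dipole sulfur path. Then turn to S5, the other end of the dipole: the charge on S5 at the transition state of the carbon to dipole sulfur path, -0.10 e, is more negative than that at the transition state of the carbon to dipole carbon path, 0.11 e. Does the charge on S5 at the transition state go along with the barrier in this pair?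

In this pair the lower barrier in electronic energy above the separated molecules at ωB97M-V/def2-TZVP//B3LYP-D3(BJ)/def2-SVP in the gas phase goes with the more negative charge on S5 at the transition state.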